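Which bonds change in `CC(C)(C)O[C:5]#[C:8][CH2:9][O:6][CH:2]=[CH2:3]>>CC(C)(C)O[C:5]([CH2:3][CH:2]=[O:6])=[C:8]=[CH2:9]`, and what do two kinds of calculation make of its barrier?

A tert-butoxy group sits on C5, through an oxygen atom that takes no part in the change. C5 is one end of the carbon-carbon triple bond C8-C5; C8, its other end, carries no hydrogen and is joined to the methylene carbon C9. C9 bears two hydrogens and the ether oxygen O6. O6 is joined in turn to C2 of a vinyl group: C2 bears one hydrogen, and C3, the outer end of the double bond C3-C2, bears two.

The step drawn here, read from left to right, is a propargyl Claisen-type [3,3]-sigmatropic rearrangement to an allene.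

The atoms C3, C2, O6, C9, C8 and C5 make up a chain in the reactant, and its two ends are the atoms that meet. C3-C5 forms, a new carbon-carbon single bond. O6-C9 breaks, and the methylene carbon loses its oxygen. One bond forms and one breaks; the other four bonds of the chain change their order. C2-O6 rises to a double bond, C3-C2 drops to a single bond, C9-C8 rises to a double bond, and C8-C5 drops from a triple to a double bond. At the saddle point the reacting atoms form a ring of six atoms.

The product `[CH2:9]=[C:8]=[C:5]([CH2:3][CH:2]=[O:6])OC(C)(C)C` has an aldehyde group at C2, and an allene unit running from C5 through C8 to the methylene carbon C9. C5 now bears the tert-butoxy group and the methylene carbon C3, the link to the aldehyde carbon.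

The geometries come from B3LYP-D3(BJ)/def2-SVP; the barriers, electronic energies in the gas phase, count from the reactant at its lowest located minimum. 32.1 kcal/mol at M06-2X/def2-TZVP, 30.0 kcal/mol at ωB97M-V/def2-TZVP: this step's barrier moves by -2.1 kcal/mol between the two. In its class, 112 steps computed alike, the same change comes to -1.2 kcal/mol in the median and to between -1.8 kcal/mol and -0.9 kcal/mol in eight of ten: this step lies under the lower end of that span. For a next step of this class computed alike: add the class's median to the barrier at M06-2X/def2-TZVP and allow for 0.6 kcal/mol: in eight of ten or more of these steps the sum lay that near the barrier at ωB97M-V/def2-TZVP. For this step the sum did not come within the allowance: 30.9 kcal/mol, 0.9 kcal/mol from its barrier at ωB97M-V/def2-TZVP; without the median added the miss is 2.1 kcal/mol; this step is one of the 112 steps counted.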